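Question: for the addition of `C#[N+][NH-]` to `C=C(C)C#N`, giving `C[C@]1(C#N)C=NNC1`, what does "the barrier" stand for once the kind of energy, the level of theory and the medium are named?

Start from the drawn structures. In `[CH:4]#[N+:8][NH-:1]`, C4 bears one hydrogen and carries a triple bond to the positively charged N8, and N8 is joined to N1, which carries one hydrogen and the negative charge. In `C[C:2](C#N)=[CH2:9]`, C2 bears a methyl group and a cyano group, while C9 is a plain methylene end. C4-C2 forms and N1-C9 forms in the same step, and the reacting atoms make a ring of five atoms at the saddle point.

The forecaster reasoned that the cyano group would suit the alkene to the carbon end of the dipole. It expected the methyl group on the substituted carbon to add something to the climb. The forecaster thought that the linear dipole would have to bend, and that such a reactive dipole should still keep the climb within easy reach. For the reaction energy it reasoned that trading two pi bonds for two sigma bonds should release a great deal of energy.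

Now the convention: energies are given in electronic energy at ωB97M-V/def2-TZVP//B3LYP-D3(BJ)/def2-SVP in the gas phase, unless something else is named, and a barrier is counted from the separated molecules. The calculation finds a 7.5 kcal/mol barrier in electronic energy above the separated molecules at ωB97M-V/def2-TZVP//B3LYP-D3(BJ)/def2-SVP in the gas phase. On the height of this climb, the blind forecast of 13.0 kcal/mol for the barrier in electronic energy above the separated molecules at ωB97M-V/def2-TZVP//B3LYP-D3(BJ)/def2-SVP in the gas phase was 5.5 kcal/mol too high. The product side lies at a reaction energy of -64.3 kcal/mol in electronic energy between the separate, relaxed molecules of the two sides at ωB97M-V/def2-TZVP//B3LYP-D3(BJ)/def2-SVP in the gas phase. The blind forecast of -46.0 kcal/mol for the reaction energy in electronic energy between the separate, relaxed molecules of the two sides at ωB97M-V/def2-TZVP//B3LYP-D3(BJ)/def2-SVP in the gas phase was 18.3 kcal/mol too high.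

Next, the kind of energy. With the vibrational ground level included one has a 9.0 kcal/mol barrier in electronic energy with zero-point energy above the separated molecules at ωB97M-V/def2-TZVP//B3LYP-D3(BJ)/def2-SVP in the gas phase. The enthalpy of activation is the enthalpy of the saddle point minus that of the starting molecules, with zero-point and thermal terms included. Its value here is an 8.3 kcal/mol barrier in enthalpy above the separated molecules at ωB97M-V/def2-TZVP//B3LYP-D3(BJ)/def2-SVP in the gas phase. The free energy comes out as a 20.6 kcal/mol barrier in free energy (harmonic, 1 atm) above the separated molecules at ωB97M-V/def2-TZVP//B3LYP-D3(BJ)/def2-SVP in the gas phase. Treating the low modes differently leaves a 20.8 kcal/mol barrier in free energy (low modes after Grimme, 1 atm) above the separated molecules at ωB97M-V/def2-TZVP//B3LYP-D3(BJ)/def2-SVP in the gas phase. Changing the standard state yields an 18.8 kcal/mol barrier in free energy (harmonic, 1 M) above the separated molecules at ωB97M-V/def2-TZVP//B3LYP-D3(BJ)/def2-SVP in the gas phase.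

Then the level of theory: keeping the structures of the saddle point and of the minima on both sides as B3LYP-D3(BJ)/def2-SVP gave them, the barrier in electronic energy above the separated molecules in the gas phase is 4.6 kcal/mol at B3LYP-D3(BJ)/def2-SVP, 8.4 kcal/mol at M06-2X/def2-TZVP, 3.6 kcal/mol at PBE0-D3(BJ)/def2-SVP, 6.9 kcal/mol at ωB97X-D/def2-SVP and 7.5 kcal/mol at ωB97M-V/def2-TZVP. Against the geometry's own level, going from B3LYP-D3(BJ)/def2-SVP to M06-2X/def2-TZVP//B3LYP-D3(BJ)/def2-SVP, in electronic energy in the gas phase, raises the barrier, counted from the separated molecules, by 3.8 kcal/mol. Likewise, going from B3LYP-D3(BJ)/def2-SVP to ωB97X-D/def2-SVP//B3LYP-D3(BJ)/def2-SVP, in electronic energy in the gas phase, raises the barrier, counted from the separated molecules, by 2.3 kcal/mol.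

The medium comes at the end. Going from the gas phase to a conductor-like polarizable continuum model of toluene at B3LYP-D3(BJ)/def2-SVP, in electronic energy, moves the barrier, counted from the separated molecules, by 0.6 kcal/mol, which counts as about the same. Going from the gas phase to a conductor-like polarizable continuum model of acetonitrile at B3LYP-D3(BJ)/def2-SVP, in electronic energy, moves the barrier, counted from the separated molecules, by 1.0 kcal/mol, which counts as about the same.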